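`COC(OC)[C:1]1=[CH:2][C@H:6](C)[S:8](=O)(=O)[CH2:4]1>>COC(OC)[C:1](/[CH:2]=[CH:6]/C)=[CH2:4].O=[S:8]=O`

`C[Si](C)(C)O[C:1]1=[CH:2][C@@H:6](C)[S:8](=O)(=O)[CH2:4]1>>C[Si](C)(C)O[C:1](/[CH:2]=[CH:6]/C)=[CH2:4].O=[S:8]=O`

Read from left to right, both reactions drawn here are of one class: each is a cheletropic loss of sulfur dioxide from a 3-sulfolene to a diene.

Same in both: a five-membered ring made of C1, C2, C6, S8 and C4, with a double bond between C1 and C2. S8 is a sulfone sulfur carrying two oxygens. Its ring neighbours are C6, which bears a methyl group and one hydrogen, and the methylene carbon C4. Two bonds break, C6-S8 and C4-S8, and S8 leaves with its two oxygens as sulfur dioxide. No atoms that were apart become bonded. In the carbon chain left behind, C2-C1 drops to a single bond, while C6-C2 and C1-C4 each rise to a double bond. That gives an open diene running C4, C1, C2, C6, with C4 as a methylene end and the methyl group on C6.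

The one change is the group on C1. The dimethoxymethyl member has a carbon there, bearing one hydrogen and two methoxy groups. The trimethylsiloxy member has an oxygen there, bonded to a silicon with three methyl groups. C1 has no bond to S8: it is a ring carbon whose two ring bonds change order, right next to C4, which loses its bond to S8. The group stays on C1 in the diene.

Electronic energy and the gas phase apply to every barrier here; the zero of both barriers is the reactant at its lowest located minimum; which barrier is the lower is said only for gaps over 1.0 kcal/mol; the energies at both levels rest on the geometries optimised at B3LYP-D3(BJ)/def2-SVP.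

The barriers at B3LYP-D3(BJ)/def2-SVP are 19.9 kcal/mol for the dimethoxymethyl member and 15.1 kcal/mol for the trimethylsiloxy member: the trimethylsiloxy member has the lower barrier, by 4.8 kcal/mol.

The dimethoxymethyl member comes to a barrier of 23.5 kcal/mol at B3LYP-D3(BJ)/def2-TZVP, the trimethylsiloxy member to one of 20.0 kcal/mol: the two lie 3.5 kcal/mol apart, and the trimethylsiloxy member has the lower barrier.

From B3LYP-D3(BJ)/def2-SVP to B3LYP-D3(BJ)/def2-TZVP the dimethoxymethyl member's barrier moves by +3.6 kcal/mol and the trimethylsiloxy member's by +4.9 kcal/mol; the gap, the trimethylsiloxy member's barrier less the dimethoxymethyl member's, goes from -4.8 kcal/mol to -3.5 kcal/mol: a move of 1.3 kcal/mol.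

With 438 pairs of 294 reactions of this class counted, 4.9 kcal/mol is the median size of a barrier's move and 0.5 kcal/mol that of a gap's; eight of ten gaps move by 1.2 kcal/mol or less; where the gap is called at B3LYP-D3(BJ)/def2-SVP, in 266 pairs, the order holds at B3LYP-D3(BJ)/def2-TZVP in 223, turns in none and is too close to call in 43; this pair is one of those counted.

Should a further pair of this class come up, the gap at B3LYP-D3(BJ)/def2-TZVP is usually found within 1.2 kcal/mol of the gap at B3LYP-D3(BJ)/def2-SVP; against a gap's 0.5 kcal/mol, a barrier's own median move is 4.9 kcal/mol: twice as much or more; these numbers leave aside how near either level comes to the truth.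

Here the gap moves by 1.3 kcal/mol, which is beyond the allowance of 1.2 kcal/mol; and the order stands: the lower barrier is the trimethylsiloxy member's at B3LYP-D3(BJ)/def2-SVP and at B3LYP-D3(BJ)/def2-TZVP.

How often such an estimate holds was counted on some computed cases of the class; for further cases it may hold less often.

B3LYP-D3(BJ)/def2-TZVP puts the barriers too low: on the same geometries ωB97M-V/def2-TZVP gives 32.4 kcal/mol for the dimethoxymethyl member and 29.4 kcal/mol for the trimethylsiloxy member.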